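In the reaction `O=[N+]([O-])c1cccc(C[S:7][O:2][CH2:4][C:1]#[CH:6])c1>>O=[N+]([O-])c1cccc(C[S@:7]([CH:6]=[C:1]=[CH2:4])=[O:2])c1`, the left-hand structure is an open chain of five reacting atoms attached to a substituted benzene ring. The ring carries a nitro group and, meta to it, a benzylic methylene group, which is bonded to the divalent sulfur S7. The other neighbour of S7 is O2, joined to it by a single bond. O2 is bonded to C4, a methylene carbon bearing two hydrogens. C4 is bonded to C1, an alkyne carbon that bears no hydrogen, and C1 is triply bonded to C6, the terminal alkyne carbon, which bears one hydrogen. The chain S7, O2, C4, C1, C6 thus has S7 at one end and C6 at the other. As drawn, from left to right, this step is a [2,3]-sigmatropic rearrangement of a propargylic sulfenate to an allenyl sulfoxide. The benzene ring, the nitro group and the benzylic methylene group keep all their bonds across the step. Between the two structures one new bond forms, C6-S7, which joins the two ends of the chain, and one bond breaks, C4-O2. Three further bonds change their drawn order: C1-C4 rises to a double bond, O2-S7 rises to a double bond, and C6-C1 goes from a triple to a double bond. At the saddle point the reacting atoms form a ring of five atoms. The product is an allene whose end carbon C6 is attached to S7 and keeps its one hydrogen, while C4 is now a terminal methylene carbon; S7 bears the doubly bonded O2, C6 and the benzylic methylene group, and is drawn with a defined configuration. Geometries from B3LYP-D3(BJ)/def2-SVP; on them electronic energies in the gas phase, barriers from the reactant at its lowest located minimum. From B3LYP/def2-SVP to B3LYP-D3(BJ)/def2-SVP this step's barrier goes from 25.0 kcal/mol to 22.0 kcal/mol: by -3.0 kcal/mol. Of its class 65 steps are computed alike: for them that move has a median of -2.3 kcal/mol, and eight of ten lie between -4.0 kcal/mol and -0.8 kcal/mol: this step lies inside that span. Add the class's median to a barrier at B3LYP/def2-SVP: in eight of ten or more of these steps the sum lay within 1.7 kcal/mol of the barrier at B3LYP-D3(BJ)/def2-SVP; on a next step of the class allow for as much. On this step itself 25.0 kcal/mol with the median added gives 22.7 kcal/mol, 0.7 kcal/mol from the 22.0 kcal/mol at B3LYP-D3(BJ)/def2-SVP: within that allowance; taken as it is, the barrier at B3LYP/def2-SVP misses that at B3LYP-D3(BJ)/def2-SVP by 3.0 kcal/mol; this step is itself among the 65 steps counted.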